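Notes to self on this one. Start at the reactant end of the path, with every bond still as drawn on the left of `c1ccc([C:5]([CH:4]=[C:2]=[O:8])=[O:9])cc1.[CH:3]#[CH:7]>>c1ccc(-[c:5]2[cH:4][c:2](=[O:8])[cH:7][cH:3][o:9]2)cc1`. The step drawn here, read from left to right, is a [4+2] cycloaddition of an alpha-oxoketene with an alkyne to a 4H-pyran-4-one.

Two molecules sit at that end. One is `[O:8]=[C:2]=[CH:4][C:5](=[O:9])c1ccccc1`, a chain of three carbons, C2, C4 and C5, with an oxygen at each end of it. C2 holds O8 by a double bond and C4 by another double bond, which makes C2 the central carbon of the ketene unit. C4 carries one hydrogen and is joined to C5 by a single bond. C5 is a ketone carbon: it holds O9 by a double bond and bears a phenyl group. The other molecule is `[CH:3]#[CH:7]`, the bare alkyne: C3 and C7 joined by a triple bond, with one hydrogen on each and nothing else.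

Now the bonds. Read the chain as the four atoms O9, C5, C4 and C2, with O9 and C2 as its two ends. The alkyne bridges those ends in one step. Two new bonds form: O9-C3 and C2-C7. No bond breaks outright, and everything else along the chain is a change of order. O9-C5 drops to a single bond. C5-C4 rises to a double bond. C4-C2 drops to a single bond. C3-C7, a triple bond on the left, drops to a double bond. O8 is drawn doubly bonded to C2 on both sides of the arrow.

The product is `[O:8]=[c:2]1[cH:7][cH:3][o:9][c:5](-c2ccccc2)[cH:4]1`, and it has a six-membered ring. Walking round that ring gives O9, C5, C4, C2, C7, C3 and back to O9.

What sits at the reacting atoms, as drawn: the phenyl group stays on C5, right next to O9, which is now the ring oxygen. C2, the other end of the chain, carries O8 as the ring carbonyl and has C4 as its neighbour, and C4 keeps its hydrogen. C3 and C7 keep their hydrogens too, so the alkyne brings in no group at all.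

Counted from the complex of the two partners, the energies are electronic, at B3LYP-D3(BJ)/def2-SVP in the gas phase; how far a bond has come is measured by the share made of its change in Wiberg bond order from end to end of the path. The barrier comes to 20.3 kcal/mol, the reaction energy to -58.9 kcal/mol. The saddle point in numbers: O9-C3 2.18 Å (bond order 0.20) and C2-C7 2.09 Å (bond order 0.32). The 244 steps of its class, computed alike, have a median of 24% for how far the two forming bonds have come at the saddle point, and eight of ten lie between 15% and 27%; here it is 24% on the mean: this step lies inside that span. These steps split at their median reaction energy, -58.4 kcal/mol: the more downhill half has its saddle points at a median of 23%, the other half at 25%: in this class the bonds have come less far at the saddle points of the more downhill steps; this step is of the more downhill half. Its class beside two others computed alike, in the order of their median reaction energies; each gives that median and the median of how far the bonds have come at the saddle points: this step's class, 244 steps: -58.4 kcal/mol, 24%; a retro-Diels-Alder loss of dinitrogen from a 3,6-dihydropyridazine to a diene, 337 steps: -31.5 kcal/mol, 39%; a 1,3-dipolar cycloaddition of a diazo compound to a carbonyl group, 58 steps: -9.7 kcal/mol, 43%. Over the steps of this step's class the bond in O9-C3's place is the further along at the saddle point in 0 of every 100, the one in C2-C7's place in 67; in 33 the two are level or no call can be made; for this step no call can be made. In this step's class the bonds have come within 9 points of the class's median in eight of ten or more of the steps: so much to allow for on a next step of the class; less far the more downhill that next step is.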